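Start with what the forecaster could see. It had the drawn reactant `C[CH2:4][CH2:9][CH:3](N)[N:8]=O`, the two products `C=CN` and `CCN=O`, and the list of bonds that change. It had no energy, no optimised geometry, no bond order. You are in the same position for the next few minutes, so look at the structures with me.

In the reactant, C3 carries the amino group and the nitroso nitrogen N8. C3 is joined to C9, and C9 is joined to C4. What has to happen? C4-N8 forms. C9-C4 breaks. C3-N8 breaks. C3-C9 rises to a double bond. The chain falls apart into two molecules, and the nitroso group ends up on C4.

How did the forecaster get from there to a barrier? The forecaster reasoned that the four reacting atoms would close into a four-membered array with no favourable orbital overlap. It reasoned that nothing in the reactant prepares C4 to accept the nitrogen. For these reasons a barrier above that of an ordinary pericyclic step was expected. The forecaster thought that the amino group would steady positive character growing on C3. It thought that such polar help would keep the barrier under that of a purely homolytic fragmentation.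

And the geometry? The forecaster expected the bond from C3 to the nitroso nitrogen to be considerably stretched at the saddle point. It expected the new bond to C4 to be still long there. The forecaster judged that the bond changes would be about equally far along, and it concluded that the transition state would be central.

Now to the optimised saddle point. The reacting atoms form a ring of four atoms, and the structure has a single imaginary frequency of 562i cm-1. Take the new bond to begin with. You find C4-N8 at 2.22 Å at the transition state, on its way to C4-N8 at 1.49 Å at the product end of the path. The blind forecast of 2.20 Å for C4-N8 at the transition state was 0.02 Å too short, which counts as a hit.

What about the bond that lets the nitroso group go? It starts with C3-N8 at 1.52 Å at the reactant end of the path, and the saddle point has C3-N8 at 1.99 Å at the transition state. For this distance, the forecast of 2.12 Å for C3-N8 was 0.13 Å too long, which counts as a hit.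

The third bond, in the carbon chain, goes from C9-C4 at 1.54 Å at the reactant end of the path to C9-C4 at 2.27 Å at the transition state.

How far has each bond come? A word on the measure you will use: bond orders are Wiberg bond orders in the IAO basis and charges are IAO charges, at B3LYP-D3(BJ)/def2-SVP. Bond by bond, C4-N8 has made 39% of its change in bond order at the transition state, and C9-C4 has made 62% of its change in bond order. C3-N8 has made 53% of its change in bond order. The bond changes are less evenly advanced than the forecaster expected, with the breaking of C9-C4 ahead of the forming of C4-N8. The calculation also reports that on average the three forming and breaking bonds stand at 51% of their change in bond order. As to where the saddle point lies along the path, the blind forecast that the transition state would be central holds: the saddle point is central.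

That leaves the height of the climb. The convention comes with it: what follows is electronic energy at M06-2X/def2-TZVP on geometries from B3LYP-D3(BJ)/def2-SVP in the gas phase wherever nothing else is named, with each barrier counted from the minimum at the reactant end of the path. From reactant to products you have a reaction energy in electronic energy between the minima at the two ends of the path at M06-2X/def2-TZVP//B3LYP-D3(BJ)/def2-SVP in the gas phase that comes to 17.7 kcal/mol. The saddle point stands at a barrier of 74.6 kcal/mol in electronic energy above the minimum at the reactant end of the path at M06-2X/def2-TZVP//B3LYP-D3(BJ)/def2-SVP in the gas phase. On this energy, the blind forecast of 58.0 kcal/mol for the barrier in electronic energy above the minimum at the reactant end of the path at M06-2X/def2-TZVP//B3LYP-D3(BJ)/def2-SVP in the gas phase was 16.6 kcal/mol too low.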